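`C[Si](C)(C)/[CH:2]=[CH:3]\C.C[C:8](=[O:6])[O:1][OH:9]>>C[Si](C)(C)[C@H:2]1[C@@H:3](C)[O:9]1.C[C:8]([OH:6])=[O:1]`

`C/[CH:3]=[CH:2]\C1OCCO1.C[C:8](=[O:6])[O:1][OH:9]>>C[C@@H:3]1[C@H:2](C2OCCO2)[O:9]1.C[C:8]([OH:6])=[O:1]`

The two reactions shown share their class: either one, taken from left to right as drawn, is an epoxidation of an alkene by a peracid (the Prilezhaev reaction).

One swap separates the two: the trimethylsilyl member has a trimethylsilyl group on C2, and the 1,3-dioxolan-2-yl member has a 1,3-dioxolan-2-yl group there. Left-hand side, in each case: an alkene with that group on C2 and a methyl group on C3, plus peracetic acid. Right-hand side: an epoxide and acetic acid. Bonds and atoms go the same way in both members. New on the right are C3-O9 and C2-O9, which close the epoxide ring through C2, C3 and O9, and H9-O6, which puts the acid's hydroxyl hydrogen on O6. Gone from the left are O9-H9 and O9-O1. C3-C2 drops to a single bond, C8-O6 drops to a single bond, and O1-C8 rises to a double bond. Where the swapped group sits: directly on C2, an atom whose bonds change, on both sides. On the left C2 is a carbon of the double bond; on the right it is a carbon of the epoxide ring. The atom attached to C2 is silicon in the trimethylsilyl member and, in the 1,3-dioxolan-2-yl member, the ring carbon between the two ring oxygens.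

Both reaction energies are defined alike: the difference between the separate, relaxed molecules of the two sides, with the left-hand side subtracted; the same structures, those optimised in the gas phase, are used in both media; only the medium changes; the reaction energies stay electronic and at B3LYP-D3(BJ)/def2-SVP; two reaction energies within 1.0 kcal/mol of each other are too close to call; otherwise the more negative one is named as the lower.

For the reaction energy in the gas phase the calculation returns -46.4 kcal/mol for the trimethylsilyl member and -51.4 kcal/mol for the 1,3-dioxolan-2-yl member: the 1,3-dioxolan-2-yl member is lower in reaction energy by 5.0 kcal/mol.

The trimethylsilyl member's reaction energy in a conductor-like polarizable continuum model of acetonitrile amounts to -49.0 kcal/mol, the 1,3-dioxolan-2-yl member's to -52.1 kcal/mol: a difference of 3.1 kcal/mol, and the 1,3-dioxolan-2-yl member lies lower.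

The difference, the 1,3-dioxolan-2-yl member's reaction energy less the trimethylsilyl member's, is itself a reaction energy: that of a formal exchange, the 1,3-dioxolan-2-yl member's reaction run forwards and the trimethylsilyl member's run backwards.

On going from the gas phase to the conductor-like model of acetonitrile the reaction energy of the trimethylsilyl member shifts by -2.6 kcal/mol, the one of the 1,3-dioxolan-2-yl member by -0.7 kcal/mol; that takes the difference from -5.0 kcal/mol to -3.1 kcal/mol: a change of 1.9 kcal/mol.

In this class, where 570 pairs of 412 reactions are counted, signs aside, the median is 2.7 kcal/mol for a reaction energy's shift and 0.3 kcal/mol for a difference's change, and 0.8 kcal/mol bounds the change in eight pairs out of ten; for the 314 pairs that can be ranked in the gas phase, the ranking in the conductor-like model of acetonitrile is the same in 288, reversed in none and too close to call in 26; this pair was itself counted.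

For one more pair from the class, take the difference as it stands in the gas phase and use that value in the conductor-like model of acetonitrile: eight pairs out of ten stay within 0.8 kcal/mol; of the 314 ranked pairs the ranking survives in 288; one reaction energy alone shifts by 2.7 kcal/mol in the median, at least double the 0.3 kcal/mol of a difference; the 0.8 kcal/mol reflects how the differences scatter, not how accurate the continuum model is.

Held against that rule, this pair's difference changes by 1.9 kcal/mol, outside the rule's 0.8 kcal/mol; the 1,3-dioxolan-2-yl member stays the lower member, in the gas phase and in the conductor-like model of acetonitrile.

How often such an estimate holds was counted on some computed cases of the class; for further cases it may hold less often.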